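`C[C:5]1=[C:9](C)C[N:6]=[C:8]1N`

Student: What does it do to the barrier of this ring closure if the hydrogen on C9 is replaced by a methyl group?

Look at the two reactants as drawn. The methyl member is `C[C:5]1=[C:9](C)C[N:6]=[C:8]1N` and the hydrogen member is `C[C:5]1=[CH:9]C[N:6]=[C:8]1N`. Each is a five-membered ring. C5 carries a methyl group and is double-bonded to C9, C8 carries the amino group and is double-bonded to N6, and a methylene group links C9 and N6. In the step itself, written `C[C:5]1=[C:9](C)C[N:6]=[C:8]1N>>C[C:5]1=[C:8](N)[N:6]2C[C@:9]21C` for the methyl member, C9-N6 forms, so a three-membered ring of N6, the methylene carbon and C9 appears inside the old ring. C5-C9 drops to a single bond, C8-C5 rises to a double bond, and C8-N6 drops to a single bond. The varied group therefore sits directly on an atom that gains a bond, the carbon that N6 attacks.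

From the structures alone, a forecaster expected the hydrogen-bearing C9 to pyramidalize easily and to leave the approaching nitrogen an open way. The forecaster reasoned that a methyl group on C9 would be squeezed against the ring methylene and against the methyl on C5 as a quaternary centre develops. The forecaster argued that the methyl group would also push electron density into the double bond, which should work against attack by a nucleophile at that carbon. It therefore expected the hydrogen member to close with the lower barrier, and it thought that the gap would be small.

A word on conventions: what follows is electronic energy at ωB97M-V/def2-TZVP on geometries from B3LYP-D3(BJ)/def2-SVP in the gas phase wherever nothing else is named, with each barrier counted from the minimum at the reactant end of the path. On the direction, the blind forecast that the hydrogen member would have the lower barrier does not hold: the barrier in electronic energy above the minimum at the reactant end of the path at ωB97M-V/def2-TZVP//B3LYP-D3(BJ)/def2-SVP in the gas phase for the methyl member, 77.6 kcal/mol, is lower than that for the hydrogen member, 81.9 kcal/mol. Stated as a difference between the members, the barrier in electronic energy above the minimum at the reactant end of the path at ωB97M-V/def2-TZVP//B3LYP-D3(BJ)/def2-SVP in the gas phase of the methyl member lies 4.3 kcal/mol below that of the hydrogen member. The blind forecast of 2.0 kcal/mol for the gap by which the hydrogen member would lie below the other, both barriers taken in electronic energy above the minimum at the reactant end of the path at ωB97M-V/def2-TZVP//B3LYP-D3(BJ)/def2-SVP in the gas phase, came out 6.3 kcal/mol too large.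

Now turn to the two transition states, beginning with the bond at the substituted carbon. For what follows, the bond orders are of Wiberg's kind, in the IAO basis, at B3LYP-D3(BJ)/def2-SVP. In the optimised saddle points, the two members are about the same in the C9-N6 distance and the share of its change in bond order that C9-N6 has made, all at the transition state. As for the place along the path, the transition state is central in both members.

Where does the step end? According to the calculation, the reaction energy in electronic energy between the minima at the two ends of the path at ωB97M-V/def2-TZVP//B3LYP-D3(BJ)/def2-SVP in the gas phase for the hydrogen member, 58.2 kcal/mol, is higher than that for the methyl member, 57.0 kcal/mol.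

The geometries' own level remains. There the methyl member has a 77.9 kcal/mol barrier in electronic energy above the minimum at the reactant end of the path at B3LYP-D3(BJ)/def2-SVP in the gas phase for the methyl member. The hydrogen member shows an 81.6 kcal/mol barrier in electronic energy above the minimum at the reactant end of the path at B3LYP-D3(BJ)/def2-SVP in the gas phase for the hydrogen member.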